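`CC(C)O[C:4]1=[CH:3][C@@:2](C)([C:9](C)=O)[CH:7]=[CH:1]1`

A: Ring carbon C2 carries a methyl group and an acetyl group, joined through C9. Its neighbour C3 bears one hydrogen and is bonded to C4, which holds the isopropoxy group. The step as drawn is `CC(C)O[C:4]1=[CH:3][C@@:2](C)([C:9](C)=O)[CH:7]=[CH:1]1>>CC(C)O[C:4]1=[CH:1][CH:7]=[C:2](C)[C@@H:3]1[C:9](C)=O`.

B: Which bonds change?

A: C9-C3 forms and C9-C2 breaks. C3-C4 and C1-C7 drop to single bonds, while C2-C7 and C4-C1 rise to double bonds.

B: What is the step called?

A: The step drawn here, read from left to right, is a [1,5]-sigmatropic shift of an acyl group around a cyclopentadiene ring.

B: What would one expect from these structures?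

A: The forecaster reasoned that an acyl group should shift around this ring with ease. It reasoned that the carbonyl pi system would interact with the diene end at the saddle point. It expected the isopropoxy group to make C3 more nucleophilic and to reduce the barrier further. The forecaster expected a barrier clearly below that of a hydrogen or methyl shift.

B: And for the energy of the whole step?

A: The forecaster expected the alkoxy conjugation to be kept on both sides. It expected the methyl group to stabilise the alkene from its new diene carbon. It reasoned that the quaternary centre would give way to a tertiary one. It supposed that the acetyl group should gain a further stabilisation beside the enol ether carbon, which is probably mistaken, as the saturated C3 of the product keeps the two out of conjugation. The forecaster expected a downhill step.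

B: How high is the saddle point?

A: Unless something else is named, an energy here is an electronic energy at ωB97M-V/def2-TZVP on geometries from B3LYP-D3(BJ)/def2-SVP in the gas phase, and a barrier is counted from the reactant at its lowest located minimum. The climb comes to a 31.6 kcal/mol barrier in electronic energy above the reactant at its lowest located minimum at ωB97M-V/def2-TZVP//B3LYP-D3(BJ)/def2-SVP in the gas phase. The blind forecast of 22.0 kcal/mol for the barrier in electronic energy above the reactant at its lowest located minimum at ωB97M-V/def2-TZVP//B3LYP-D3(BJ)/def2-SVP in the gas phase came out 9.6 kcal/mol too low.

B: And with zero-point energy?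

A: That kind of energy yields a 30.3 kcal/mol barrier in electronic energy with zero-point energy above the reactant at its lowest located minimum at ωB97M-V/def2-TZVP//B3LYP-D3(BJ)/def2-SVP in the gas phase.

B: Enthalpy next?

A: The enthalpy of activation is the difference in enthalpy between the saddle point and the reactant, the heat taken up at constant pressure on the way there. The calculation has a 30.2 kcal/mol barrier in enthalpy above the reactant at its lowest located minimum at ωB97M-V/def2-TZVP//B3LYP-D3(BJ)/def2-SVP in the gas phase.

B: Free energy?

A: The harmonic treatment yields a 30.9 kcal/mol barrier in free energy (harmonic, 1 atm) above the reactant at its lowest located minimum at ωB97M-V/def2-TZVP//B3LYP-D3(BJ)/def2-SVP in the gas phase.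

B: With the low modes treated after Grimme?

A: Then the climb stands at a 30.5 kcal/mol barrier in free energy (low modes after Grimme, 1 atm) above the reactant at its lowest located minimum at ωB97M-V/def2-TZVP//B3LYP-D3(BJ)/def2-SVP in the gas phase.

B: And the other standard state?

A: The harmonic treatment there shows a 30.9 kcal/mol barrier in free energy (harmonic, 1 M) above the reactant at its lowest located minimum at ωB97M-V/def2-TZVP//B3LYP-D3(BJ)/def2-SVP in the gas phase. The Grimme treatment there shows a 30.5 kcal/mol barrier in free energy (low modes after Grimme, 1 M) above the reactant at its lowest located minimum at ωB97M-V/def2-TZVP//B3LYP-D3(BJ)/def2-SVP in the gas phase.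

B: Those all start from the reactant at its lowest located minimum. What about the minimum at the reactant end of the path?

A: That is a starting point of its own. The climb there is a 25.7 kcal/mol barrier in electronic energy above the minimum at the reactant end of the path at ωB97M-V/def2-TZVP//B3LYP-D3(BJ)/def2-SVP in the gas phase.

B: Where does the step lead?

A: The path ends with a -4.5 kcal/mol reaction energy in electronic energy between the minima at the two ends of the path at ωB97M-V/def2-TZVP//B3LYP-D3(BJ)/def2-SVP in the gas phase. The calculation also has a -6.4 kcal/mol reaction energy in electronic energy between the minima at the two ends of the path at B3LYP-D3(BJ)/def2-SVP in the gas phase. The relaxed molecules show a -1.4 kcal/mol reaction energy in electronic energy between the separate, relaxed molecules of the two sides at ωB97M-V/def2-TZVP//B3LYP-D3(BJ)/def2-SVP in the gas phase. The blind forecast of -3.0 kcal/mol for the reaction energy in electronic energy between the separate, relaxed molecules of the two sides at ωB97M-V/def2-TZVP//B3LYP-D3(BJ)/def2-SVP in the gas phase came out 1.6 kcal/mol too low, which counts as a hit.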